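Bonds to be made and broken, read off by atom label from `c1ccc([C:7]2=[C:4](C3CC3)[C:5](=[O:9])[C:2](=[O:3])[O:10]2)cc1>>[O+:3]#[C-:2].c1ccc([C:7](=[O:10])[C:4](C2CC2)=[C:5]=[O:9])cc1`. As drawn, from left to right, this step is a loss of carbon monoxide from a furan-2,3-dione to an alpha-oxoketene.

Breaking: O10-C2 and C2-C5, the two single bonds that hold C2 in the ring. Making: no pair of atoms gets a bond it lacked in the reactant, so everything else is a change of order along bonds already there. The starting molecule is a five-membered ring of O10, C2, C5, C4 and C7. C2 carries O3 as a carbonyl and sits between the ring oxygen O10 and C5. C5 is a second carbonyl carbon, bearing O9, and it links C2 to C4. C4 and C7 share the ring's one carbon-carbon double bond. C4 bears the cyclopropyl group, attached through one carbon of that three-membered ring. C7 bears the phenyl group and is bonded to O10.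

One product is carbon monoxide: C2 and O3 leave as a pair, C2-O3 rises to a triple bond, and the structure is drawn with a formal negative charge on C2 and a formal positive charge on O3. The other product is an open chain. O10-C7 rises to a double bond, which makes C7 a ketone carbon bearing the phenyl group. C4-C7 drops to a single bond and C5-C4 rises to a double bond. C4 now bears the cyclopropyl group, the ketone carbon C7 and the ketene carbon C5. C5-O9 is drawn double on both sides, and C5 ends with two double bonds, to C4 and to O9.

The geometries come from B3LYP-D3(BJ)/def2-SVP; the barriers, electronic energies in the gas phase, count from the reactant at its lowest located minimum. At B3LYP/def2-SVP this step's barrier is 36.3 kcal/mol, at B3LYP-D3(BJ)/def2-SVP 35.3 kcal/mol: a move by -1.0 kcal/mol. The class's own record, 219 steps computed alike: a median move of -0.5 kcal/mol, eight of ten from -1.0 kcal/mol to -0.2 kcal/mol: this step lies at the lower edge of that span. A small median move, -0.5 kcal/mol: on a next step of this class computed alike allow for 0.5 kcal/mol around the barrier at B3LYP/def2-SVP with the median added: so near the sum came to the barrier at B3LYP-D3(BJ)/def2-SVP in eight of ten or more of these steps. For this step too the sum came within the allowance: 35.8 kcal/mol, 0.5 kcal/mol from its barrier at B3LYP-D3(BJ)/def2-SVP.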